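`Br[c:4]1o[cH:9][cH:5][cH:2]1.C[N:7]=[O:6]`

Both reactions join the same partner, `C[N:7]=[O:6]`, across the same two ring carbons of a furan, C4 and C9. In both, C4-N7 and C9-O6 form, and the new bridge between C4 and C9 runs through N7 and O6. In the same step, C2-C5 rises to a double bond, C4-C2 drops to a single bond, C5-C9 drops to a single bond and N7-O6 drops to a single bond. The reacting atoms make up a ring of six atoms at the transition state, and that transition state is exo in both cases. For the bromo member, the whole change reads `Br[c:4]1o[cH:9][cH:5][cH:2]1.C[N:7]=[O:6]>>C[N:7]1[C@:4]2(Br)O[C@@H:9]([CH:5]=[CH:2]2)[O:6]1`.

The one difference is the group on C4: a bromine atom in `Br[c:4]1[cH:2][cH:5][cH:9]o1`, an ethyl group in `CC[c:4]1[cH:2][cH:5][cH:9]o1`. That group sits directly on an atom that gains a bond, and C9, on the other side of the ring oxygen, carries only hydrogen in both furans. What does this exchange do to the barrier? How do the two transition states compare, bond by bond? Where does each reaction end?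

The level is ωB97M-V/def2-TZVP//B3LYP-D3(BJ)/def2-SVP in the gas phase and the energies are given in electronic energy, unless something else is named; a barrier is counted from the separated molecules. In the calculation, from the ethyl member to the bromo member the barrier in electronic energy above the separated molecules at ωB97M-V/def2-TZVP//B3LYP-D3(BJ)/def2-SVP in the gas phase goes up by 1.3 kcal/mol, from 22.1 kcal/mol to 23.4 kcal/mol.

The transition states come next. Charges are IAO charges and bond orders are Wiberg bond orders in the IAO basis, at B3LYP-D3(BJ)/def2-SVP. How far has C4-N7 come, with the varied group on its carbon, and how does C9-O6 stand beside it? At the transition state of the bromo member, C9-O6 is less advanced than C4-N7, and C4-N7 is further along than C9-O6 at the transition state of the ethyl member. Set side by side, the two members are about the same in the share of its change in bond order that C4-N7 has made, the share of its change in bond order that C9-O6 has made, the charge on C9 and the charge on O6, all at the transition state. As for the place of the saddle point along the path, the transition state is central in both members.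

A contrast appears at the two atoms joined by the bond that forms at the varied position. The calculation finds that the charge on C4 at the transition state of the ethyl member, 0.25 e, is more positive than that at the transition state of the bromo member, 0.18 e. At the nitrogen end, the charge on N7 at the transition state of the bromo member, 0.02 e, is more positive than that at the transition state of the ethyl member, -0.02 e.

Then the end of the step, with the bicyclic products relaxed. Here the reaction energy in electronic energy between the separate, relaxed molecules of the two sides at ωB97M-V/def2-TZVP//B3LYP-D3(BJ)/def2-SVP in the gas phase for the ethyl member, -6.7 kcal/mol, and that for the bromo member, -6.6 kcal/mol, are about the same.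

For a second reading of the barriers, the barrier in electronic energy above the separated molecules at B3LYP-D3(BJ)/def2-SVP in the gas phase for the ethyl member, 16.6 kcal/mol, and that for the bromo member, 17.0 kcal/mol, are about the same.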